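`[BH3-:6][NH3+:4].C[C:9](c1cc(F)cc(F)c1)=[O:7]`

The bonds to be made, H4-O7 and H6-C9, and the bonds to be broken, H4-N4 and B6-H6, are named from the heavy-atom labels in the reaction as drawn, each hydrogen after the atom it starts on: `[BH3-:6][NH3+:4].C[C:9](c1cc(F)cc(F)c1)=[O:7]>>[BH2:6][NH2:4].C[C@@H:9](c1cc(F)cc(F)c1)[OH:7]`. As drawn, from left to right, this step is a transfer of two hydrogens from an amine borane to a carbonyl group.

The amine borane `[BH3-:6][NH3+:4]` has two heavy atoms, B6 and N4, joined by one bond. B6 bears three hydrogens, H6 among them, and carries the formal negative charge. N4 bears three hydrogens, H4 among them, and carries the formal positive charge. The two hydrogens that are transferred are thus bonded to neighbouring atoms of one molecule. The carbonyl compound `C[C:9](=[O:7])c1cc(F)cc(F)c1` has C9 doubly bonded to O7. Besides O7, C9 bears a methyl group and a six-membered phenyl ring, and that ring carries two fluorine atoms, both meta to the ring carbon attached to C9. As drawn, neither C9 nor O7 bears a hydrogen. The reacting atoms span both molecules: B6 and N4 in one, C9 and O7 in the other.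

H6 leaves B6 and ends on C9: B6-H6 breaks and H6-C9 forms. H4 leaves N4 and ends on O7: H4-N4 breaks and H4-O7 forms. C9-O7 drops to a single bond. No intermediate is drawn between the two sides of the reaction. In `[BH2:6][NH2:4]`, B6 and N4 each bear two hydrogens, and neither atom carries a formal charge. In `C[C@H:9]([OH:7])c1cc(F)cc(F)c1`, O7 is a hydroxyl oxygen, and C9 is a stereocentre drawn with one configuration.

Geometries from B3LYP-D3(BJ)/def2-SVP; on them electronic energies in the gas phase, barriers from the separated molecules. From B3LYP-D3(BJ)/def2-SVP to B3LYP-D3(BJ)/def2-TZVP this step's barrier goes from 2.1 kcal/mol to 5.3 kcal/mol: by +3.2 kcal/mol. That move has a median of +3.6 kcal/mol in its class (41 steps computed alike) and runs from +3.1 kcal/mol to +4.0 kcal/mol in eight of ten: this step lies inside that span. What to allow for on a next step of this class computed alike: 0.5 kcal/mol around the barrier at B3LYP-D3(BJ)/def2-SVP with the class's median added, as in eight of ten or more of these steps. For this step the sum is 5.7 kcal/mol and the barrier at B3LYP-D3(BJ)/def2-TZVP 5.3 kcal/mol: 0.4 kcal/mol apart, within the allowance; without the median added the miss is 3.2 kcal/mol; this step is itself among the 41 steps counted.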